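What could the forecaster see, and what was hidden from it? It saw the reactant `C[O:6][CH:5]1[NH:1][C:3]1(C)N`, the product `[H]/[N:1]=[CH:5]\[C:3](C)(N)[O:6]C`, the bonds that change, and the method to be used. It saw no energy and no distance. The drawn structures show a three-membered ring made of N1, C3 and C5. C3 carries a methyl group and an amino group, and C5 carries the methoxy group through O6. On the way to the product C3-N1 breaks, C5-O6 breaks and C3-O6 forms. The reacting atoms N1, C3, C5 and O6 make up a ring of four atoms at the transition state.

The forecaster reasoned that positive charge would build on C3 as the ring bond stretches. It expected the lone pair of the amino group, and to a weaker degree the methyl group, to stabilise that charge. It reasoned that opening the small ring should help the barrier down. It also reasoned that the oxygen would have to bridge two carbons while both of its bonds are partial, so the climb should still cost something. For the geometry, the forecaster pictured a stretched ring bond and a new carbon-oxygen bond that would be only partly made. The forecaster thought the ring bond would break ahead of the shift. It judged that the unfinished shift should nevertheless leave the transition state central.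

What has to be known first is where the atoms stand at the saddle point. For the new bond the calculation gives C3-O6 at 2.25 Å at the transition state, against C3-O6 at 1.44 Å at the product end of the path. On this distance: the blind forecast of 2.05 Å for C3-O6 at the transition state is 0.20 Å shorter than the calculated value.

How long is the ring bond at that point? The calculation gives C3-N1 at 1.49 Å at the reactant end of the path and C3-N1 at 2.40 Å at the transition state. On this distance: the forecast of 2.15 Å for C3-N1 is 0.25 Å shorter than the calculated value.

What of the old bond to oxygen? Here the calculation gives C5-O6 at 1.39 Å at the reactant end of the path and C5-O6 at 1.67 Å at the transition state.

Distances alone leave open how much bonding remains. A convention is needed for that question: the charges are IAO charges and the bond orders are of Wiberg's kind, in the IAO basis, at B3LYP-D3(BJ)/def2-SVP. According to the calculation, C3-N1 has made 84% of its change in bond order at the transition state, while C5-O6 has made 47% of its change in bond order. For the bond being made, C3-O6 has made 13% of its change in bond order. The calculation also gives a C5-N1 bond order of 1.45 and a synchronicity of 0.63 at the transition state. Averaged, on average the three forming and breaking bonds stand at 48% of their change in bond order at the transition state. On the position of the transition state: the blind forecast that the transition state would be central holds: the saddle point is central.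

How high is the climb, and from where is it counted? The convention comes in before any energy: the level is ωB97M-V/def2-TZVP//B3LYP-D3(BJ)/def2-SVP in the gas phase and the energies are given in electronic energy, unless something else is named; a barrier is counted from the minimum at the reactant end of the path. Across the whole step the calculation gives a -13.6 kcal/mol reaction energy in electronic energy between the minima at the two ends of the path at ωB97M-V/def2-TZVP//B3LYP-D3(BJ)/def2-SVP in the gas phase. Does the choice of functional move the barrier? On the same geometries the calculation gives a barrier in electronic energy above the minimum at the reactant end of the path at B3LYP-D3(BJ)/def2-SVP in the gas phase that comes to 39.6 kcal/mol. A second functional gives a barrier in electronic energy above the minimum at the reactant end of the path at M06-2X/def2-TZVP//B3LYP-D3(BJ)/def2-SVP in the gas phase that comes to 46.9 kcal/mol. The third gives a barrier in electronic energy above the minimum at the reactant end of the path at ωB97M-V/def2-TZVP//B3LYP-D3(BJ)/def2-SVP in the gas phase that comes to 43.1 kcal/mol. On the barrier: the blind forecast of 33.0 kcal/mol for the barrier in electronic energy above the minimum at the reactant end of the path at ωB97M-V/def2-TZVP//B3LYP-D3(BJ)/def2-SVP in the gas phase lies 10.1 kcal/mol under the calculated value.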